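In `O=[N+]([O-])c1ccc([S-:8])cc1.C1CC1[CH2:4][Br:3]>>O=[N+]([O-])c1ccc([S:8][CH2:4]C2CC2)cc1.[Br-:3]`, the sulfur S8 bears the formal negative charge and sits on a benzene ring with a nitro group in the para position, while the methylene carbon C4 carries Br3 and is joined to a cyclopropyl group. S8-C4 forms and C4-Br3 breaks.

As drawn, from left to right, this step is a bimolecular nucleophilic substitution of an alkyl halide by an anion.

From the structures one would expect a soft, polarizable sulfur anion to suit attack at C4. The forecaster reasoned that the nitro group spreads the negative charge over the ring and the nitro oxygens, and that this should make the sulfur less reactive. The small, compact ring on C4 was thought to leave the backside open. The forecaster argued that the ring could also donate electron density to C4 and should slightly ease the barrier. Bromide should be a good leaving group with a weak bond to carbon, and the polar medium should stabilise it once free. For the overall balance, the forecaster reasoned that a carbon-sulfur bond replacing a carbon-bromine bond should favour the product. The forecaster thought that exchanging a delocalised charge for a localised one on bromide should reduce that gain. The forecaster concluded that the step should run downhill.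

Here the level is ωB97M-V/def2-TZVP//B3LYP-D3(BJ)/ma-def2-SVP (with p functions on hydrogen) in a conductor-like polarizable continuum model of acetonitrile, energies are told in electronic energy and a barrier is measured from the separated molecules, save where something else is named; the geometries were optimised in that medium too.

The step in the calculation has a barrier of 11.9 kcal/mol above the separated molecules, in electronic energy at ωB97M-V/def2-TZVP//B3LYP-D3(BJ)/ma-def2-SVP (with p functions on hydrogen) in a conductor-like polarizable continuum model of acetonitrile. On the height of this climb, the blind forecast of 13.0 kcal/mol for the barrier in electronic energy above the separated molecules at ωB97M-V/def2-TZVP//B3LYP-D3(BJ)/ma-def2-SVP (with p functions on hydrogen) in a conductor-like polarizable continuum model of acetonitrile came out 1.1 kcal/mol too high, which counts as a hit.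

The first correction to this bare figure is the zero-point term, which leaves a barrier of 11.6 kcal/mol above the separated molecules, in electronic energy with zero-point energy at ωB97M-V/def2-TZVP//B3LYP-D3(BJ)/ma-def2-SVP (with p functions on hydrogen) in a conductor-like polarizable continuum model of acetonitrile. At B3LYP-D3(BJ)/ma-def2-SVP (with p functions on hydrogen) in a conductor-like polarizable continuum model of acetonitrile, electronic energy with zero-point energy in place of electronic energy moves the barrier, counted from the separated molecules, by 0.3 kcal/mol: the two values count as about the same.

The enthalpy of activation is the difference in enthalpy between the saddle point and the separated molecules, which adds the thermal energy of motion and a pressure-volume term to the electronic energy with its zero-point part. Next comes a barrier of 12.1 kcal/mol above the separated molecules, in enthalpy at ωB97M-V/def2-TZVP//B3LYP-D3(BJ)/ma-def2-SVP (with p functions on hydrogen) in a conductor-like polarizable continuum model of acetonitrile. At B3LYP-D3(BJ)/ma-def2-SVP (with p functions on hydrogen) in a conductor-like polarizable continuum model of acetonitrile, enthalpy in place of electronic energy moves the barrier, counted from the separated molecules, by 0.2 kcal/mol: the two values count as about the same.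

Turning to free energy, the step has a barrier of 21.8 kcal/mol above the separated molecules, in free energy (harmonic, 1 atm) at ωB97M-V/def2-TZVP//B3LYP-D3(BJ)/ma-def2-SVP (with p functions on hydrogen) in a conductor-like polarizable continuum model of acetonitrile. At B3LYP-D3(BJ)/ma-def2-SVP (with p functions on hydrogen) in a conductor-like polarizable continuum model of acetonitrile, free energy (harmonic, 1 atm) in place of electronic energy raises the barrier, counted from the separated molecules, by 9.9 kcal/mol.

The treatment of the low modes then brings a barrier of 23.7 kcal/mol above the separated molecules, in free energy (low modes after Grimme, 1 atm) at ωB97M-V/def2-TZVP//B3LYP-D3(BJ)/ma-def2-SVP (with p functions on hydrogen) in a conductor-like polarizable continuum model of acetonitrile. At B3LYP-D3(BJ)/ma-def2-SVP (with p functions on hydrogen) in a conductor-like polarizable continuum model of acetonitrile, free energy (low modes after Grimme, 1 atm) in place of electronic energy raises the barrier, counted from the separated molecules, by 11.8 kcal/mol.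

The standard state is the remaining choice. In the harmonic treatment it yields a barrier of 19.9 kcal/mol above the separated molecules, in free energy (harmonic, 1 M) at ωB97M-V/def2-TZVP//B3LYP-D3(BJ)/ma-def2-SVP (with p functions on hydrogen) in a conductor-like polarizable continuum model of acetonitrile. At B3LYP-D3(BJ)/ma-def2-SVP (with p functions on hydrogen) in a conductor-like polarizable continuum model of acetonitrile, free energy (harmonic, 1 M) in place of electronic energy raises the barrier, counted from the separated molecules, by 8.0 kcal/mol.

The counterpart with the treated low modes is a barrier of 21.8 kcal/mol above the separated molecules, in free energy (low modes after Grimme, 1 M) at ωB97M-V/def2-TZVP//B3LYP-D3(BJ)/ma-def2-SVP (with p functions on hydrogen) in a conductor-like polarizable continuum model of acetonitrile. At B3LYP-D3(BJ)/ma-def2-SVP (with p functions on hydrogen) in a conductor-like polarizable continuum model of acetonitrile, free energy (low modes after Grimme, 1 M) in place of electronic energy raises the barrier, counted from the separated molecules, by 9.9 kcal/mol.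

The path ends with a -23.3 kcal/mol reaction energy between the minima at the two ends of the path, in electronic energy at ωB97M-V/def2-TZVP//B3LYP-D3(BJ)/ma-def2-SVP (with p functions on hydrogen) in a conductor-like polarizable continuum model of acetonitrile. The same minima have a -19.8 kcal/mol reaction energy between the minima at the two ends of the path, in electronic energy at B3LYP-D3(BJ)/ma-def2-SVP (with p functions on hydrogen) in a conductor-like polarizable continuum model of acetonitrile. The two sides show a -26.0 kcal/mol reaction energy between the separate, relaxed molecules of the two sides, in electronic energy at ωB97M-V/def2-TZVP//B3LYP-D3(BJ)/ma-def2-SVP (with p functions on hydrogen) in a conductor-like polarizable continuum model of acetonitrile. The blind forecast of -12.0 kcal/mol for the reaction energy in electronic energy between the separate, relaxed molecules of the two sides at ωB97M-V/def2-TZVP//B3LYP-D3(BJ)/ma-def2-SVP (with p functions on hydrogen) in a conductor-like polarizable continuum model of acetonitrile came out 14.0 kcal/mol too high.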